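`C[C:4](CO)=[CH2:5].N#Cc1cccc([C:3](=[O:10])[O:2][OH:9])c1>>C[C@@:4]1(CO)[CH2:5][O:9]1.N#Cc1cccc([C:3]([OH:10])=[O:2])c1`

`C[C:4](Cl)=[CH2:5].N#Cc1cccc([C:3](=[O:10])[O:2][OH:9])c1>>C[C@:4]1(Cl)[CH2:5][O:9]1.N#Cc1cccc([C:3]([OH:10])=[O:2])c1`

Read from left to right, both reactions drawn here are of one class: each is an epoxidation of an alkene by a peracid (the Prilezhaev reaction).

The hydroxymethyl member carries a hydroxymethyl group on C4 of the alkene, and the chloro member carries a chloro group on that atom; nothing else in the two drawings differs. In each alkene, C4 also bears a methyl group and is joined by a double bond to C5, a methylene end. The partner in both reactions is a peracid: an aromatic ring with a cyano group at one position and, next but one around the ring, the carbonyl carbon C3. C3 holds the carbonyl oxygen O10 and the peroxide oxygen O2, which is bonded to O9, and O9 bears H9.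

In both reactions, O9 passes to the alkene. C5-O9 and C4-O9 form, and the C5-C4 bond drops to a single bond. O9-O2 and O9-H9 break, and H9-O10 forms. C3-O10 drops to a single bond, while O2-C3 rises to a double bond. The changed group sits directly on C4, an atom that gains a bond to O9, and its own bond to C4 is neither formed nor broken.

The products are an epoxide, a three-membered ring of two carbons and one oxygen, with the varied group on one ring carbon, and an aromatic carboxylic acid that keeps its cyano group.

Both members' barriers are counted from the separated molecules; every barrier below is an electronic energy in the gas phase; the geometries come from B3LYP-D3(BJ)/def2-SVP for both levels; a gap is called only where it is larger than 1.0 kcal/mol.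

For the hydroxymethyl member the barrier at B3LYP-D3(BJ)/def2-SVP is 4.7 kcal/mol, for the chloro member it is 12.2 kcal/mol; the gap is 7.5 kcal/mol, and the lower barrier is the hydroxymethyl member's.

The hydroxymethyl member's barrier stands at 17.0 kcal/mol and the chloro member's at 23.2 kcal/mol at ωB97M-V/def2-TZVP; between the two lies a gap of 6.2 kcal/mol, the hydroxymethyl member being the lower.

Between B3LYP-D3(BJ)/def2-SVP and ωB97M-V/def2-TZVP the two barriers move by +12.3 kcal/mol (the hydroxymethyl member) and +11.0 kcal/mol (the chloro member); taken as the chloro member's barrier less the hydroxymethyl member's, the gap is +7.5 kcal/mol at B3LYP-D3(BJ)/def2-SVP and +6.2 kcal/mol at ωB97M-V/def2-TZVP, a move of 1.3 kcal/mol.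

Across 474 counted pairs of 397 reactions in this class, a barrier's move has a median size of 11.5 kcal/mol, a gap's move one of 0.7 kcal/mol, and eight of ten gaps move by no more than 1.3 kcal/mol; of the 354 pairs with a called gap at B3LYP-D3(BJ)/def2-SVP the order is the same at ωB97M-V/def2-TZVP for 334, the other way round for 2 and too close to call for 18; the class's count takes in this pair too.

When a further pair of the class is taken up, take the gap at B3LYP-D3(BJ)/def2-SVP as the estimate of the gap at ωB97M-V/def2-TZVP, usually to within 1.3 kcal/mol; a barrier by itself moves by 11.5 kcal/mol in the median, at least twice as far as a gap (0.7 kcal/mol); none of these numbers says how accurate either level is.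

For this pair the gap's move is 1.3 kcal/mol: within the 1.3 kcal/mol that covers eight cases of ten; and the order stands: the lower barrier is the hydroxymethyl member's at B3LYP-D3(BJ)/def2-SVP and at ωB97M-V/def2-TZVP.

How often such an estimate holds was counted on some computed cases of the class; for further cases it may hold less often.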